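Start with the groups in `C/[N+:7]([CH2-:9])=[CH:5]\[C:2](C)=O.COC[N:8]=[CH2:4]>>COC[N:8]1[CH2:9][N:7](C)[C@@H:5]([C:2](C)=O)[CH2:4]1`. In the left-hand molecule, `[CH2-:9]/[N+:7](C)=[CH:5]/[C:2](C)=O`, N7 sits in the middle, with the formal plus charge and a methyl group of its own. On one side of it stands C9, a methylene carbon with the formal minus charge. On the other side stands C5, drawn double-bonded to N7, with one hydrogen and the ketone carbon C2 attached; C2 carries the carbonyl oxygen and a methyl group. So one reacting end of this molecule has a ketone right next to it and the other has two hydrogens. The partner, `[CH2:4]=[N:8]COC`, has a methylene end, C4, double-bonded to N8, and N8 carries the methoxymethyl group.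

The step drawn here, read from left to right, is a 1,3-dipolar cycloaddition of an azomethine ylide to an imine.

Two bonds form, C5-C4 and C9-N8, and C4-N8 and C5-N7 each drop to a single bond. The product, `COC[N:8]1[CH2:4][C@H:5]([C:2](C)=O)[N:7](C)[CH2:9]1`, has a five-membered ring of two nitrogens and three carbons. The ketone group stays on C5, the methyl group on N7 and the methoxymethyl group on N8, so all three substituents end up on the ring.

Numbers need a common footing. The level is B3LYP-D3(BJ)/def2-SVP in the gas phase, the energies are given in electronic energy and a barrier is counted from the complex of the two partners, unless something else is named. For the bonds, bond orders are Wiberg bond orders in the IAO basis and charges are IAO charges.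

Where does the transition state lie? 39% of the stretch of the path in which the bonds change lies before the transition state. The place to look there is the pair C5-C4 and C9-N8. 39% into the stretch of the path in which the bonds change, the electronic energy at B3LYP-D3(BJ)/def2-SVP in the gas phase stands at 5.9 kcal/mol above the complex of the two partners; C5-C4 is 2.37 Å long (bond order 0.30), C9-N8 is 2.08 Å long (0.37). In this structure the methoxymethyl group on N8 points to the side of N7, the endo shape, and the carbonyl group on C5 is s-cis.

How high is the barrier? The calculation gives a barrier of 5.9 kcal/mol in electronic energy above the complex of the two partners at B3LYP-D3(BJ)/def2-SVP in the gas phase. Recomputing the energy on the same geometry gives a barrier of 7.1 kcal/mol in electronic energy above the complex of the two partners at ωB97M-V/def2-TZVP//B3LYP-D3(BJ)/def2-SVP in the gas phase.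

How far along are the forming bonds at the transition state? At the transition state the two forming bonds stand, on average, at 32% of their change in bond order; under 40% counts as early and over 60% as late, so it is early; the per cent of the stretch measures something else, the place on the way. The path has a single stage.

Then take C5-C4 and C9-N8 once more, on the other side of the transition state. 98% into the stretch of the path in which the bonds change, the electronic energy at B3LYP-D3(BJ)/def2-SVP in the gas phase stands at 24.1 kcal/mol below the complex of the two partners; C5-C4 is 1.64 Å long (bond order 0.89), C9-N8 is 1.48 Å long (0.97). The point at 98% of that stretch is not the path's end: its energy stands 12.1 kcal/mol above the minimum at the product end of the path. The step has a reaction energy of -36.2 kcal/mol in electronic energy between the minima at the two ends of the path at B3LYP-D3(BJ)/def2-SVP in the gas phase.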